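`C[c:1]1[cH:6][cH:7]c(=O)o[cH:9]1.CC(C)(C)[C:5]#[CH:2]>>CC(C)(C)[C:5]1=[CH:2][C@@H:7]2C(=O)O[C@H:9]1[C:1](C)=[CH:6]2`

`C[c:1]1[cH:6][cH:7]c(=O)o[cH:9]1.Br[C:5]#[CH:2]>>C[C:1]1=[CH:6][C@H:7]2C(=O)O[C@@H:9]1[C:5](Br)=[CH:2]2`

Taken from left to right as drawn, each of the two reactions is a Diels-Alder reaction of a 2-pyrone with an alkyne.

One group separates the two reactions: the tert-butyl member carries a tert-butyl group on C5 of the alkyne, and the bromo member carries a bromine atom there. Each left-hand side holds two molecules. One is the pyrone, with a methyl group on C1 and a hydrogen on each of C6, C7 and C9. The other is the alkyne, with a hydrogen on C2 and the varied group on C5. Each right-hand side holds one molecule, a bicyclic lactone in which the carbonyl carbon and the ring oxygen form a bridge between C7 and C9. The right-hand side has two bonds that the left-hand side lacks, C7-C2 and C9-C5, and as drawn no bond breaks. C2-C5, a triple bond on the left, is a double bond on the right. C6-C1 rises to a double bond, while C7-C6 and C1-C9 each drop to a single bond. On the left-hand side the varied group stands on C5, an atom of the triple bond. On the right-hand side it stands on that atom again, which is now bonded to C9 and doubly bonded to C2, so on each side the group is attached directly to an atom whose bonds change.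

A difference of 1.0 kcal/mol or less is too close to call; above that, the lower reaction energy is the more negative or less positive one; the reaction energies compared are electronic ones, for the gas phase; right-hand side less left-hand side, taken between the separate, relaxed molecules of the two sides: that is either member's reaction energy; at neither level is a structure relaxed again: reactants and products stand as optimised at B3LYP-D3(BJ)/def2-SVP.

The tert-butyl member's reaction energy at B3LYP-D3(BJ)/def2-SVP amounts to -39.0 kcal/mol, the bromo member's to -44.6 kcal/mol; the difference comes to 5.6 kcal/mol, and the lower value belongs to the bromo member.

At ωB97M-V/def2-TZVP the reaction energy of the tert-butyl member is -41.2 kcal/mol and that of the bromo member -46.8 kcal/mol; the bromo member's reaction energy is the lower of the two, by 5.6 kcal/mol.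

Run the bromo member's reaction forwards and the tert-butyl member's backwards, on paper: the energy of that exchange is the bromo member's reaction energy less the tert-butyl member's.

The shifts from B3LYP-D3(BJ)/def2-SVP to ωB97M-V/def2-TZVP are -2.2 kcal/mol (the tert-butyl member) and -2.2 kcal/mol (the bromo member): the difference stays at -5.6 kcal/mol, the same to the tenth.

In this class, where 550 pairs of 320 reactions are counted, signs aside, the median is 2.0 kcal/mol for a reaction energy's shift and 0.4 kcal/mol for a difference's change, and 0.9 kcal/mol bounds the change in eight pairs out of ten; ranking is possible at B3LYP-D3(BJ)/def2-SVP for 430 pairs: at ωB97M-V/def2-TZVP the ranking comes out the same in 405, opposite in none, too close to call in 25; this pair was itself counted for the class.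

On a further pair from this class, take the difference as it stands at B3LYP-D3(BJ)/def2-SVP and use that value at ωB97M-V/def2-TZVP: eight pairs out of ten stay within 0.9 kcal/mol; the lower member stays the lower in 405 of 430 pairs that can be ranked; one reaction energy alone shifts by 2.0 kcal/mol in the median, at least double the 0.4 kcal/mol of a difference; the counts compare one setting with the other and give no verdict on either level.

The rule holds exactly here: the difference is the same to the tenth at both settings; the bromo member stays the lower member, at B3LYP-D3(BJ)/def2-SVP and at ωB97M-V/def2-TZVP.

How often such an estimate holds was counted on some computed cases of the class; for further cases it may hold less often.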